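In `C/[CH:1]=[CH:7]/[CH:5]=[CH2:4].O=C1C=CC(=O)[CH:9]=[C:6]1Br>>C[C@@H:1]1[CH:7]=[CH:5][CH2:4][C@H:9]2C(=O)C=CC(=O)[C@@:6]12Br`, a methyl group sits on C1, a bromine atom sits on C6, and a carbonyl carbon stands next to each of C6 and C9. As drawn, from left to right, this step is a Diels-Alder reaction. On the left, the diene is an open chain of five carbons: the methyl carbon, then C1, C7, C5 and C4, with C1 doubly bonded to C7, C5 doubly bonded to C4, and C4 a methylene end. The dienophile is bromobenzoquinone, a six-membered ring with two carbonyl groups opposite one another and a double bond between C9 and C6; C9 bears one hydrogen. On the right stands a single molecule, `C[C@@H:1]1[CH:7]=[CH:5][CH2:4][C@H:9]2C(=O)C=CC(=O)[C@@:6]12Br`. C4-C9 and C1-C6 are the new bonds. C7-C1, C4-C5 and C9-C6 each drop to a single bond, and C5-C7 rises to a double bond. A new six-membered ring closes through C1, C7, C5, C4, C9 and C6, and it shares the C9-C6 bond with the dienophile's ring. In the product, C6 bears the bromine atom and three carbons: C1, C9 and a carbonyl carbon. C1 bears the methyl group, and C4 is a methylene group between C5 and C9. C1, C9 and C6 are drawn as stereocentres. Both levels are run on one set of geometries, from B3LYP-D3(BJ)/def2-SVP; electronic energies in the gas phase are used throughout; by reaction energy is meant the difference between the separate, relaxed molecules of the two sides. This step's reaction energy reads -26.7 kcal/mol at B3LYP/def2-SVP and -40.6 kcal/mol at B3LYP-D3(BJ)/def2-SVP, a shift of -13.9 kcal/mol. In this class, with 4,069 steps counted, the median shift is -9.3 kcal/mol, with eight of ten between -11.3 kcal/mol and -7.7 kcal/mol; this step is among those counted and lies under that span. With a further step of this class in hand, the class's rule gives its reaction energy at B3LYP-D3(BJ)/def2-SVP as the one at B3LYP/def2-SVP less 9.3 kcal/mol, give or take 2.0 kcal/mol (how far the span above reaches from its median); it is the shift's spread that the margin measures: how near either level comes to the true value is another matter. On this step: -26.7 kcal/mol less 9.3 kcal/mol gives -36.0 kcal/mol; at B3LYP-D3(BJ)/def2-SVP the calculation gives -40.6 kcal/mol; the difference, 4.6 kcal/mol, is outside the margin.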